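I start with the drawing, so here is the step: `FC(F)(F)[C:8](=[CH2:4])[N-:2][N+:7]#[C:5]c1ccccc1>>FC(F)(F)[C:8]1=[N:2][N:7]=[C:5](c2ccccc2)[CH2:4]1`

I read the left side atom by atom. C8 carries the trifluoromethyl group and is double-bonded to C4, a methylene end. N2 stands on C8 and bears a formal negative charge. N7 is its neighbour, bears a formal positive charge and is triple-bonded to C5. C5 carries the phenyl group.

Now the right side. The product holds a five-membered ring. I count its atoms as C8, N2, N7, C5 and C4. One bond forms, C5-C4. N2-C8 rises to a double bond. C8-C4 drops to a single bond. C5-N7 is drawn triple on the left and double on the right.

As drawn, from left to right, this step is a 1,5-electrocyclisation of an N-vinyl nitrile imine.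

I have three questions. How high is the saddle point on the way to the ring? How far does that figure move when I change the kind of energy? Where does the step end?

I pin down my terms. What follows is electronic energy at ωB97M-V/def2-TZVP on geometries from B3LYP-D3(BJ)/def2-SVP in the gas phase wherever nothing else is named, with each barrier counted from the reactant at its lowest located minimum.

I begin with the bare electronic energy. For this saddle point the calculation gives a barrier of 14.7 kcal/mol in electronic energy above the reactant at its lowest located minimum at ωB97M-V/def2-TZVP//B3LYP-D3(BJ)/def2-SVP in the gas phase.

Now I add the zero-point energy. The step then has a barrier of 14.0 kcal/mol in electronic energy with zero-point energy above the reactant at its lowest located minimum at ωB97M-V/def2-TZVP//B3LYP-D3(BJ)/def2-SVP in the gas phase.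

I move on to enthalpy. The climb comes out as a barrier of 13.4 kcal/mol in enthalpy above the reactant at its lowest located minimum at ωB97M-V/def2-TZVP//B3LYP-D3(BJ)/def2-SVP in the gas phase.

What enters the rate of a step is the activation quantity: the gap between the saddle point and the starting minimum with all thermal terms counted.

I take the harmonic treatment. My figure now is a barrier of 15.1 kcal/mol in free energy (harmonic, 1 atm) above the reactant at its lowest located minimum at ωB97M-V/def2-TZVP//B3LYP-D3(BJ)/def2-SVP in the gas phase.

Next I replace the treatment of the low modes. The saddle point now stands at a barrier of 14.7 kcal/mol in free energy (low modes after Grimme, 1 atm) above the reactant at its lowest located minimum at ωB97M-V/def2-TZVP//B3LYP-D3(BJ)/def2-SVP in the gas phase.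

The standard state comes next, and I return to the harmonic treatment to change it. That yields a barrier of 15.1 kcal/mol in free energy (harmonic, 1 M) above the reactant at its lowest located minimum at ωB97M-V/def2-TZVP//B3LYP-D3(BJ)/def2-SVP in the gas phase.

I keep this standard state and replace the low modes once more. The series ends with a barrier of 14.7 kcal/mol in free energy (low modes after Grimme, 1 M) above the reactant at its lowest located minimum at ωB97M-V/def2-TZVP//B3LYP-D3(BJ)/def2-SVP in the gas phase.

That leaves the end of the path, where I hold the ring against the open chain.

The calculation finds a reaction energy in electronic energy between the minima at the two ends of the path at B3LYP-D3(BJ)/def2-SVP in the gas phase that comes to -36.5 kcal/mol.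

The step has a reaction energy in electronic energy between the minima at the two ends of the path at ωB97M-V/def2-TZVP//B3LYP-D3(BJ)/def2-SVP in the gas phase that comes to -47.4 kcal/mol.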